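`O[C:4](O)=[O:8].N[CH:9]=[CH2:7]`

What does swapping a hydrogen for a methyl group on C9 do when carbonic acid adds across the double bond of an amino-bearing alkene?

Let us start with the drawings. Carbonic acid, `[O:8]=[C:4](O)O`, has its carbon C4 double-bonded to O8, and C4 also carries two hydroxyl groups. In the partner, a terminal methylene carbon, C7, is double-bonded to C9, and C9 carries the amino group. The fourth position on that alkene is where the two reactions part: C9 bears hydrogen in `[CH2:7]=[CH:9]N` and methyl in `[CH2:7]=[C:9](C)N`. Nothing else differs. The product of each is a four-membered ring, drawn as `N[CH:9]1[CH2:7][C:4](O)(O)[O:8]1` and `C[C@@:9]1(N)[CH2:7][C:4](O)(O)[O:8]1`. C7-C4 forms and C9-O8 forms, while C9-C7 and C4-O8 each drop to a single bond. The varied group therefore stands on C9, an atom that gains a bond.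

What might one foresee from this alone? The forecaster reasoned that C7 would attack C4 and that O8 would close onto C9. C9 should carry positive charge in that transition state, with the nitrogen lone pair helping to bear it. A methyl group on C9 should stabilise that charge directly, and it should also make C7 a better nucleophile. Any penalty from the methyl group beside O8 should stay small, the forecaster argued. The forecaster concluded that the methyl member would have the lower barrier, and it expected the margin to stay narrow, since the amino group should already stabilise C9 on its own.

Now for the energies. What follows is electronic energy at ωB97M-V/def2-TZVP on geometries from B3LYP-D3(BJ)/def2-SVP in the gas phase wherever nothing else is named, with each barrier counted from the complex of the two partners. The blind forecast that the methyl member would have the lower barrier holds: the barrier in electronic energy above the complex of the two partners at ωB97M-V/def2-TZVP//B3LYP-D3(BJ)/def2-SVP in the gas phase for the methyl member, 34.4 kcal/mol, is lower than that for the hydrogen member, 44.7 kcal/mol. As for the size of the gap, the blind forecast of 2.0 kcal/mol for the gap by which the methyl member would lie below the other, both barriers taken in electronic energy above the complex of the two partners at ωB97M-V/def2-TZVP//B3LYP-D3(BJ)/def2-SVP in the gas phase, came out 8.3 kcal/mol too small. In the calculation, the barrier in electronic energy above the complex of the two partners at ωB97M-V/def2-TZVP//B3LYP-D3(BJ)/def2-SVP in the gas phase of the methyl member lies 10.3 kcal/mol below that of the hydrogen member.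

Next, look at each transition state, where C4, O8, C9 and C7 form a ring of four atoms. By bond order is meant the Wiberg bond order in the IAO basis, by charge the IAO charge, at B3LYP-D3(BJ)/def2-SVP. The bond to ask about at the outset is the one that reaches the carbon bearing the varied group. O8-C9 at the transition state of the hydrogen member, 2.38 Å, and C9-O8 at the transition state of the methyl member, 2.39 Å, are about the same. At the other forming bond, C4-C7 at the transition state of the hydrogen member, 1.66 Å, is longer than C7-C4 at the transition state of the methyl member, 1.62 Å. Within each member, at the transition state of the hydrogen member, O8-C9 is less advanced than C4-C7. Likewise, at the transition state of the methyl member, C7-C4 is further along than C9-O8. Along the path, the transition state is central in both members.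

Then come the charges, beginning on the carbon that bears the varied group. Here the charge on C9 at the transition state of the hydrogen member, 0.19 e, is more negative than that at the transition state of the methyl member, 0.34 e. At the methylene carbon, the charge on C7 at the transition state of the hydrogen member, -0.33 e, and that at the transition state of the methyl member, -0.32 e, are about the same. At the carbon of carbonic acid, the charge on C4 at the transition state of the hydrogen member, 0.61 e, and that at the transition state of the methyl member, 0.59 e, are about the same.

That leaves the far end of the step, the closed ring. For this end, the reaction energy in electronic energy between the minima at the two ends of the path at ωB97M-V/def2-TZVP//B3LYP-D3(BJ)/def2-SVP in the gas phase for the hydrogen member, 15.1 kcal/mol, is higher than that for the methyl member, 9.2 kcal/mol.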